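Start with the drawing, and with the groups on and next to the reacting atoms: `C/[C:6](O[CH2:5][C:2]#N)=[N:1]\N>>C[C@:6]1([N:1](N)[C:2]#N)O[CH2:5]1`. In this step, as in every member of its class, a carbon-carbon bond forms, a carbon-nitrogen bond forms, a carbon-carbon bond breaks and a carbon-nitrogen double bond becomes a single bond; the members are steps that start from one molecule, all from a public data set and recomputed here. Of a structure only the changing bonds, and which of them have an atom in common, decide on membership; 10 non-hydrogen atoms is the largest member's size. What do you see on C6? A methyl group, an oxygen and a double bond to N1. N1 carries an amino group, and the oxygen on C6 leads on to the methylene carbon C5. C5 in turn holds C2, the carbon of a cyano group. How many non-hydrogen atoms are there? Eight, all in one open-chain molecule, and the product holds the same eight. Which bonds change? C5-C2 breaks, so the cyano group comes away from the methylene carbon. N1-C2 forms, which gives that cyano group a new home on N1. C5-C6 forms as well, and C6-N1 drops to a single bond. What is new in the product? A three-membered ring of C6, C5 and the oxygen: an epoxide. C6 now bears the methyl group and N1 besides its two ring neighbours, and it is drawn as a stereocentre with one definite configuration. N1 now bears the amino group and the cyano group. Barriers from the minimum at the reactant end of the path, in electronic energy, in the gas phase, on geometries optimised at B3LYP-D3(BJ)/def2-SVP. From M06-2X/def2-TZVP to ωB97M-V/def2-TZVP this step's barrier goes from 88.8 kcal/mol to 87.9 kcal/mol: by -0.9 kcal/mol. Among the 101 steps of its class computed alike the median move is +0.7 kcal/mol; between -1.2 kcal/mol and +2.2 kcal/mol lie eight of ten: this step lies inside that span. A median move of +0.7 kcal/mol is less than the scatter around it: the allowance counts for more than the median; for a next step computed alike expect the barrier at ωB97M-V/def2-TZVP within 1.9 kcal/mol of its barrier at M06-2X/def2-TZVP plus the class's median: of the steps counted, eight of ten or more bear that out. Two distances for this step: 0.9 kcal/mol between its barriers at M06-2X/def2-TZVP and at ωB97M-V/def2-TZVP as they stand, 1.6 kcal/mol once the median is added (89.5 kcal/mol): the latter is within the allowance; here the barrier at M06-2X/def2-TZVP taken as it is lies nearer than the sum. The 101 steps counted include this step.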